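Which bonds change in this step, how high is its barrier in two kinds of calculation, and what allowance does a next step of its class need? In `C/C=[C:7](/O)[CH:1](N)[C-:2]=[NH2+:9]>>C/C=[C:7](O)\[C:2]([NH2:9])=[CH:1]/N`, C7 carries a hydroxyl group and a double bond to a carbon bearing a methyl group; C1, next to it, carries one hydrogen and an amino group; C2, next along, carries a formal negative charge and a double bond to N9, which holds two hydrogens and a formal positive charge. A class here gathers steps in which the same bonds change; in this step a carbon-carbon bond forms, a carbon-carbon bond breaks, a carbon-carbon single bond becomes a double bond and a carbon-nitrogen double bond becomes a single bond; its fellow members are steps that start from one molecule, from a public data set, recomputed here. The class takes in which changing bonds share an atom and leaves out all else in a structure; in size the members go up to 10 non-hydrogen atoms. The reactant is one open-chain molecule, neutral overall, with its two opposite formal charges on the neighbours C2 and N9. C1 has four neighbours: C7, C2, the amino nitrogen and a hydrogen. C7, with its hydroxyl group and its double bond, changes its point of attachment from C1 to C2: C7-C1 breaks and C7-C2 forms. C2-N9 drops to a single bond and C2-C1 rises to a double bond in the same step. At the saddle point C1, C2 and C7 form a ring of three atoms, and N9 lies outside it. The product is an uncharged diene: the new C7-C2 bond joins the two carbon-carbon double bonds, and C2 now bears the amino group of N9. Counted from the minimum at the reactant end of the path: electronic energies, gas phase, geometries from B3LYP-D3(BJ)/def2-SVP throughout. This step's barrier is 21.5 kcal/mol at B3LYP-D3(BJ)/def2-SVP and 25.7 kcal/mol at ωB97M-V/def2-TZVP: it moves by +4.2 kcal/mol. Eight of ten of the 137 steps of its class computed alike show a move between +1.8 kcal/mol and +5.4 kcal/mol, with a median of +3.5 kcal/mol: this step lies inside that span. The barrier at ωB97M-V/def2-TZVP of a next step computed alike is estimated by its barrier at B3LYP-D3(BJ)/def2-SVP with the class's median added, give or take 1.9 kcal/mol: eight of ten or more of the counted steps lay inside. This step itself: 21.5 kcal/mol at B3LYP-D3(BJ)/def2-SVP against 25.7 kcal/mol at ωB97M-V/def2-TZVP, 4.2 kcal/mol apart; with the median added 25.0 kcal/mol, 0.7 kcal/mol apart: within the allowance. The 137 steps counted include this step.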